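How high is the barrier when this amide turns over? We put the drawing on the board: `c1c(Cl)ccc(NC(Cc2[n:4][c:3]([N:2]([C:5](=[O:6])CCC(=O)O)[CH2:1]C)sc2)=O)c1`

OrbMol v2 (a neural network potential) supplied both geometries and energies. We start at the centre of the drawing, with N2 and its three carbon neighbours. What happens here is a rotation around the bond from carbon to nitrogen of an N-aryl amide. The moving part is C5-N2, and no bond forms or breaks, which leaves start and end drawn alike. N2 carries C5, an ethyl group through C1, and a thiazole ring through C3. C5 holds O6 and a chain of two methylene groups ending in a carboxylic acid. C3 sits in the ring between the sulfur and N4, and the far side of the ring carries a methylene, a second amide and a chlorophenyl ring.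

The drawing leaves several things open. Which group shares the side of O6 at each end? How far does C5-N2 stretch on the way up, and what does C5-O6 do meanwhile? Does N2 keep its three bonds in one plane? Does the thiazole ring sit still while the amide turns? How high is the top, and where does the final form lie?

We begin with the two ends. The side of O6 is held by C3 in the first minimum and by C1 in the second minimum. We track the turn through two torsions. At the transition state the torsion angle O6-C5-N2-C1 comes to 76°; it is about 175° in the first minimum and about 10° in the second minimum. At the saddle point the dihedral angle O6-C5-N2-C3 comes to -76°; it is about 0° in the first minimum and about -175° in the second minimum. At the saddle point both groups on N2 lean toward O6, one on each face of the carbonyl plane.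

Now we read the bonds. C5-N2 is 1.45 Å at the saddle, against 1.38 Å in the first minimum and 1.38 Å in the second minimum. C5-O6 is 1.22 Å in the first minimum, 1.20 Å at the transition state and 1.21 Å in the second minimum. In the first minimum the sum of the three bond angles at N2 is 360°, at the saddle point about 355°, in the second minimum 360°.

We look at the ring next. A turn about N2-C3 comes with the motion. The tilt about N2-C3, counted from flat, is about 5° in the first minimum, about 20° in the transition state and about 50° in the second minimum.

The potential approximates ωB97M-V in def2-TZVPD. We turn to the energies now. Barriers count from the first minimum, as gas-phase electronic energy. On the board we write a barrier of 15.1 kcal/mol. One initial conformer underlies the barrier. Counted from the start, the final form is 4.8 kcal/mol higher. Beside it we note a return barrier of 10.3 kcal/mol. Just one of the two ways over the top was followed.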